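In `O=[N+]([O-])[C:8](CCCC/[CH:9]=[CH:7]/[CH:3]=[CH2:2])=[CH2:6]>>O=[N+]([O-])[C@:8]12CCCC[C@H:9]1[CH:7]=[CH:3][CH2:2][CH2:6]2`, two bonds have to be made, C2-C6 and C9-C8, and none has to be broken outright. The other four changes are changes of order: C2-C3, C7-C9 and C6-C8 each drop to a single bond, and C3-C7 rises to a double bond. The reactant `[CH2:2]=[CH:3]/[CH:7]=[CH:9]/CCCC[C:8](=[CH2:6])[N+](=O)[O-]` is one open chain that carries both reacting units. At one end lies the diene, the run of C2, C3, C7 and C9, in which C2 is a methylene end and C9 carries the tether. At the other end lies the double bond C6-C8: C6 is a methylene end, and C8 bears the nitro group as well as the tether. The tether is four methylene groups, and it links C8 to C9. The tether already joins these two atoms, so the new C9-C8 bond closes a six-membered ring of C8, C9 and the four methylene carbons. The second new ring, of C8, C9, C7, C3, C2 and C6, is also six-membered, and it holds the one remaining carbon-carbon double bond, C3-C7. In the product `O=[N+]([O-])[C@@:8]12[CH2:6][CH2:2][CH:3]=[CH:7][C@@H:9]1CCCC2` the two rings share the C9-C8 bond, C8 keeps the nitro group and bears no hydrogen, and C9 keeps one hydrogen. C2 and C6 end as methylene carbons of the new ring. No bond of the nitro group stands among those that change. The saddle point that links the open chain to the two-ring product has the cis shape.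

No structure was relaxed in a solvent: each number there rests on single points at the gas-phase geometries and is set against the gas phase; energies are electronic, at B3LYP-D3(BJ)/def2-SVP, the barrier counted from the minimum at the reactant end of the path; 0.5 kcal/mol or less counts as about the same. The calculation gives the ring closure a barrier of 10.5 kcal/mol in the gas phase. In acetonitrile the conductor-like model lowers the barrier by 0.5 kcal/mol and SMD lowers it by 0.3 kcal/mol: both count as about the same as in the gas phase. In toluene the conductor-like model lowers the barrier by 0.2 kcal/mol and SMD lowers it by 0.2 kcal/mol: both count as about the same as in the gas phase. Acetonitrile and toluene leave the barrier about where the other does, 0.3 kcal/mol apart, both in the conductor-like model. Charges are IAO charges. The labelled atoms are the diene carbons C2, C3, C7 and C9 and the alkene carbons C6 and C8: C2-C6 and C9-C8 form between them, and C3-C7, C2-C3, C7-C9 and C6-C8 change their bond order. The labelled atoms bear about as much charge, whatever its sign, at the transition state as at the reactant end of the path. In every 100 steps computed alike whose labelled atoms bear about as much charge, signs aside, at the transition state, acetonitrile in the conductor-like model lowers the barrier in 51, raises it in 16 and leaves it about the same in 33: this step belongs to the 33 with about the same barrier; in SMD acetonitrile leaves this step's barrier about the same.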